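`COC(=O)C[N+:4]([B-:6](F)(F)[CH2:3][CH:2]=[CH2:8])=[CH2:1]>>COC(=O)C[N:4]([B:6](F)F)[CH2:1][CH2:8][CH:2]=[CH2:3]`

`F[B-:6](F)([CH2:3][CH:2]=[CH2:8])[N+:4](C1OCCO1)=[CH2:1]>>F[B:6](F)[N:4](C1OCCO1)[CH2:1][CH2:8][CH:2]=[CH2:3]`

One class holds both reactions shown: taken from left to right as drawn, either one is a transfer of the allyl group from boron to the imine carbon within the adduct of an allylborane with an imine, over a ring of six, giving an aminoborane.

The (methoxycarbonyl)methyl member and the 1,3-dioxolan-2-yl member share one reacting framework. On each left-hand side, B6 bears two fluorine atoms and an allyl chain bonded through C3, with a double bond between C2 and the terminal carbon C8. B6 is also bonded to N4, and N4 is doubly bonded to the methylene carbon C1; the formal charges are plus on N4 and minus on B6. Each right-hand side is an aminoborane with no formal charges, in which B6 is bonded to its two fluorine atoms and to N4. The right-hand side has the new bond C8-C1, and C3-B6 is gone. C2-C3 rises to a double bond, while C8-C2 and N4-C1 each drop to a single bond. The one changed group is the substituent on N4. On both sides it stands on that atom, whose bonds change, and one bond away from C1 and B6. In the (methoxycarbonyl)methyl member, a methylene carbon joins N4 to the ester group, which lies further off. In the 1,3-dioxolan-2-yl member, N4 is bonded directly to the carbon between the two oxygen atoms of a five-membered ring.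

Structures are not part of the comparison: reactants and products are those optimised at B3LYP-D3(BJ)/def2-SVP for both levels; lower means more negative or less positive, and a lower member is named only where the two differ by more than 1.0 kcal/mol; both reaction energies are defined alike: the difference between the reactant and the product, each at its lowest located minimum, with the left-hand side subtracted; the reaction energies compared are electronic ones, for the gas phase. At B3LYP-D3(BJ)/def2-SVP the reaction energy of the (methoxycarbonyl)methyl member is -26.1 kcal/mol and that of the 1,3-dioxolan-2-yl member -29.6 kcal/mol: the 1,3-dioxolan-2-yl member is lower in reaction energy by 3.5 kcal/mol. The (methoxycarbonyl)methyl member has a reaction energy of -27.6 kcal/mol at ωB97M-V/def2-TZVP, the 1,3-dioxolan-2-yl member one of -29.5 kcal/mol, so that the 1,3-dioxolan-2-yl member lies 1.9 kcal/mol lower. The 1,3-dioxolan-2-yl member's reaction energy less the (methoxycarbonyl)methyl member's equals the energy of an exchange on paper, in which the 1,3-dioxolan-2-yl member's reaction runs forwards and the (methoxycarbonyl)methyl member's backwards. As the level changes, the (methoxycarbonyl)methyl member's reaction energy shifts by -1.5 kcal/mol, the 1,3-dioxolan-2-yl member's by +0.1 kcal/mol; the difference between the two changes by 1.6 kcal/mol, from -3.5 kcal/mol to -1.9 kcal/mol. For 182 counted pairs from 134 reactions of the class, one reaction energy shifts by 0.6 kcal/mol and a pair's difference by 0.6 kcal/mol (median sizes); in eight pairs out of ten the difference changes by 1.0 kcal/mol at most; 102 pairs can be ranked at B3LYP-D3(BJ)/def2-SVP, and at ωB97M-V/def2-TZVP the ranking is unchanged in 89, reversed in none and lost, as too close, in 13; this pair is one of the pairs counted for the class. In the case of one more pair from this class, no correction is applied: the difference at B3LYP-D3(BJ)/def2-SVP is taken over at ωB97M-V/def2-TZVP, and eight times out of ten that misses by 1.0 kcal/mol or less; the ranking is kept in 89 of 102 ranked pairs; in this class one reaction energy alone shifts no more than a difference changes: 0.6 kcal/mol against 0.6 kcal/mol in the median; the accuracy of either level is not what these counts test. For this pair the rule is off by 1.6 kcal/mol, a miss outside the 1.0 kcal/mol that covers eight pairs in ten; the 1,3-dioxolan-2-yl member stays the lower member, at B3LYP-D3(BJ)/def2-SVP and at ωB97M-V/def2-TZVP.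

How often such an estimate holds was counted on some computed cases of the class; for further cases it may hold less often.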